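`CO[c:5]1[cH:7][cH:9]o[cH:6]1.C[CH:8]=[O:1]`

Six atoms make up the ring in which the bonds change: C9, C7, C5 and C6 from one molecule, C8 and O1 from the other. The reaction as drawn is `CO[c:5]1[cH:7][cH:9]o[cH:6]1.C[CH:8]=[O:1]>>CO[C:5]1=[CH:7][C@H:9]2O[C@@H:6]1[O:1][C@H:8]2C`. One partner is a furan carrying a methoxy group, `CO[c:5]1[cH:7][cH:9]o[cH:6]1`. Its five-membered ring holds four carbons and one oxygen. That oxygen is bonded to C9 and C6, the two ends of the carbon run C9, C7, C5, C6. C9, C7 and C6 each carry one hydrogen. C5 carries the methoxy group, so the group stands on an inner carbon of the run, directly next to C6 and with C7 between it and C9. The other partner is acetaldehyde, `C[CH:8]=[O:1]`. C8 is its carbonyl carbon, with a hydrogen and a methyl group on it, and O1 is its carbonyl oxygen.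

C9-C8 forms, joining one end of the furan run to the aldehyde carbon, and C6-O1 forms, joining the other end to the aldehyde oxygen. In the same step, C8-O1 drops to a single bond, C9-C7 and C5-C6 each drop to a single bond, and C7-C5 rises to a double bond. Nothing leaves, and the product keeps every atom of the two molecules.

That product, `CO[C:5]1=[CH:7][C@H:9]2O[C@@H:6]1[O:1][C@H:8]2C`, is bicyclic. C9 and C6 are its bridgeheads, each with its hydrogen, and three bridges link them: the furan oxygen alone, the pair C7 and C5, and the pair C8 and O1. The methoxy group stays on C5, now a carbon of the double bond and still next to C6, which holds two oxygens, the furan oxygen and O1. The methyl group stays on C8, next to C9, with O1 as the other ring neighbour of C8.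

As drawn, this reaction is a hetero-Diels-Alder reaction of a diene with a heterodienophile; a card of that class is counted over 33 such reactions that we have computed ourselves, each with a path that joins its two ends; all of them are computed here along the path that takes the endo approach, and pair a furan with an aliphatic aldehyde. Energies are electronic energies at ωB97M-V/def2-TZVP//B3LYP-D3(BJ)/def2-SVP in the gas phase; a barrier counts from the separated molecules. On the card the middle eight tenths of the barriers run from 14.3 kcal/mol to 28.6 kcal/mol, around a median of 26.1 kcal/mol. As an estimate for a member left out, the median of the others has a mean absolute error of 4.6 kcal/mol; for 42% of the members it lies within two kcal/mol. This reaction's own estimate, made without it, is 26.2 kcal/mol. The barrier from the calculation itself is 26.1 kcal/mol. This barrier lies inside the span in which eight of ten of the card's barriers lie. The estimate is 0.1 kcal/mol too high; this miss is smaller than the card's mean error, 4.6 kcal/mol. At the saddle point, C9-C8 measures 1.83 Å to 1.95 Å in eight of ten of the card's reactions, 1.88 Å by the card's estimate and 1.87 Å in the calculation; C6-O1 measures 1.90 Å to 2.07 Å in eight of ten of the card's reactions, 1.97 Å by the card's estimate and 2.02 Å in the calculation. Judged by how far the bond changes have come, the transition state is central.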